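Student: What changes when these two molecules join, and how far can I carry this step over to another of its kind?

Tutor: Read the groups off the drawing: `CS[CH:9]=[C:3]=O.CS[CH:2]=[C:7]=O>>CS[C@@H:9]1[C:3](=O)[C@H:2](SC)[C:7]1=O`. On the left stand two molecules of the same compound, `CSC=C=O` and `CSC=C=O`. In one, a methylthio group sits on C9, which also bears one hydrogen and is double-bonded to C3, and C3 is double-bonded to oxygen. In the other, the same arrangement recurs: a methylthio group sits on C2, which bears one hydrogen and is double-bonded to C7, and C7 is double-bonded to oxygen. As drawn, from left to right, this step is a [2+2] cycloaddition of two ketenes to a cyclobutane-1,3-dione. The product, `CS[C@H:9]1[C:7](=O)[C@@H:2](SC)[C:3]1=O`, is a single molecule, a four-membered ring of carbon atoms with two carbonyl groups and two methylthio groups on it. C9-C7 forms, joining a sulfur-bearing carbon of one molecule to the oxygen-bearing carbon of the other. C3-C2 forms between the remaining pair. What is gone from the drawing are the two carbon-carbon double bonds of the left side: C9-C3 drops to a single bond, and C2-C7 drops to a single bond. In the ring, C3 and C7 are the carbonyl carbons, and C9 and C2 each carry sulfur and hydrogen. The energies are electronic, in the gas phase; the two levels differ in how the energy is computed, not in the structures: the geometries are those of B3LYP-D3(BJ)/def2-SVP; by reaction energy is meant the difference between the separate, relaxed molecules of the two sides. For this step the calculation gives a reaction energy of -26.1 kcal/mol at B3LYP-D3(BJ)/def2-SVP and of -18.5 kcal/mol at B3LYP-D3(BJ)/def2-TZVP, a shift of +7.6 kcal/mol. Over 52 counted steps of this class, the shift has a median of +6.9 kcal/mol, eight of ten from +6.0 kcal/mol to +8.0 kcal/mol; this step, one of those counted, lies inside that span. For a further step of this class, its reaction energy at B3LYP-D3(BJ)/def2-SVP plus 6.9 kcal/mol stands for the one at B3LYP-D3(BJ)/def2-TZVP, with a margin of 1.1 kcal/mol, that span's farthest reach from its median; that margin is on the change of level alone. Worked on this step, -26.1 kcal/mol plus 6.9 kcal/mol makes -19.2 kcal/mol, against -18.5 kcal/mol at B3LYP-D3(BJ)/def2-TZVP, a gap of 0.7 kcal/mol, inside the margin. On the same geometries the more reliable ωB97M-V/def2-TZVP gives this step a reaction energy of -24.3 kcal/mol.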